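What do you mean by "the barrier" of this reaction, and how high is it?

Let us begin with the drawing: `CC/[CH:2]=[N+:9](/C)[O-:6].C/[CH:1]=[CH:5]/CC#N>>CC[C@H:2]1[N:9](C)[O:6][C@@H:5](CC#N)[C@@H:1]1C`. In the left molecule, C2 carries an ethyl group and is double-bonded to N9. N9 bears a methyl group and O6, with a positive charge on N9 and a negative charge on O6. In the right molecule, a double bond joins C1 and C5. C1 carries a methyl group, and C5 carries a cyanomethyl group.

As drawn, from left to right, this step is a 1,3-dipolar cycloaddition of a nitrone to an alkene.

Two bonds form, C2-C1 and O6-C5. C1-C5 drops to a single bond, and C2-N9 drops to a single bond. The product has a five-membered ring of C2, C1, C5, O6 and N9, and the ethyl, methyl and cyanomethyl groups stay on their atoms. The transition state is endo, with the methyl group on the alkene as the reference group.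

Consider what one would expect from the structures alone. The forecaster reasoned that the methylene would insulate the cyano group from the double bond. It reasoned that this would leave an unactivated alkene with alkyl groups on both carbons. The forecaster expected those groups to raise the barrier slightly. The forecaster reasoned that turning two pi bonds into two sigma bonds in a five-membered ring should release plenty of energy. It assumed that the cyano and methyl groups would change this very little.

Now to your word. The same saddle point can be quoted as several different numbers, all of them correct. Let us agree on one convention: what follows is electronic energy at ωB97M-V/def2-TZVP on geometries from B3LYP-D3(BJ)/def2-SVP in the gas phase, with each barrier counted from the separated molecules, wherever nothing else is named. For this step the calculation gives a barrier of 15.4 kcal/mol at ωB97M-V/def2-TZVP//B3LYP-D3(BJ)/def2-SVP in the gas phase, in electronic energy, above the separated molecules. The blind forecast of 16.5 kcal/mol for the barrier in electronic energy above the separated molecules at ωB97M-V/def2-TZVP//B3LYP-D3(BJ)/def2-SVP in the gas phase turned out 1.1 kcal/mol too high, which counts as a hit.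

Next, hold the structures still and vary the method. Keeping the structures of the saddle point and of the minima on both sides as B3LYP-D3(BJ)/def2-SVP gave them, the barrier in electronic energy above the separated molecules in the gas phase is 9.8 kcal/mol at B3LYP-D3(BJ)/def2-SVP, 11.6 kcal/mol at M06-2X/6-31G(d), 16.9 kcal/mol at M06-2X/def2-TZVP and 15.4 kcal/mol at ωB97M-V/def2-TZVP. Two of those values can be set against the level that supplied the geometries. With B3LYP-D3(BJ)/def2-SVP as the reference, M06-2X/6-31G(d)//B3LYP-D3(BJ)/def2-SVP gives a barrier, counted from the separated molecules, that is 1.8 kcal/mol higher, in electronic energy in the gas phase. With B3LYP-D3(BJ)/def2-SVP as the reference, M06-2X/def2-TZVP//B3LYP-D3(BJ)/def2-SVP gives a barrier, counted from the separated molecules, that is 7.1 kcal/mol higher, in electronic energy in the gas phase.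

The surrounding medium comes last, with two continuum models for each of two solvents. Going from the gas phase to a conductor-like polarizable continuum model of acetonitrile at B3LYP-D3(BJ)/def2-SVP, in electronic energy, raises the barrier, counted from the separated molecules, by 2.9 kcal/mol, and going from the gas phase to the SMD (solvation model based on density) continuum model of acetonitrile at B3LYP-D3(BJ)/def2-SVP, in electronic energy, raises the barrier, counted from the separated molecules, by 2.9 kcal/mol. The other solvent gets the same treatment. Going from the gas phase to a conductor-like polarizable continuum model of toluene at B3LYP-D3(BJ)/def2-SVP, in electronic energy, raises the barrier, counted from the separated molecules, by 1.5 kcal/mol, and going from the gas phase to the SMD (solvation model based on density) continuum model of toluene at B3LYP-D3(BJ)/def2-SVP, in electronic energy, raises the barrier, counted from the separated molecules, by 2.2 kcal/mol.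

So where does the step lead? The path ends with a -27.9 kcal/mol reaction energy at ωB97M-V/def2-TZVP//B3LYP-D3(BJ)/def2-SVP in the gas phase, in electronic energy, between the minima at the two ends of the path. The same path shows a -22.1 kcal/mol reaction energy at B3LYP-D3(BJ)/def2-SVP in the gas phase, in electronic energy, between the minima at the two ends of the path. The step also has a -33.4 kcal/mol reaction energy at ωB97M-V/def2-TZVP//B3LYP-D3(BJ)/def2-SVP in the gas phase, in electronic energy, between the separate, relaxed molecules of the two sides. The blind forecast of -27.0 kcal/mol for the reaction energy in electronic energy between the separate, relaxed molecules of the two sides at ωB97M-V/def2-TZVP//B3LYP-D3(BJ)/def2-SVP in the gas phase turned out 6.4 kcal/mol too high.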